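In `[CH2:3]=[CH:1][O:7][CH2:6]/[CH:9]=[CH:5]/Cc1ccccc1` an oxygen atom, O7, links two unsaturated fragments. On one side it carries a vinyl group, C1 and the terminal methylene C3. On the other side it is bonded to the methylene C6, which continues through the alkene carbons C9 and C5. C5 bears a benzyl group, so a saturated carbon separates the phenyl ring from the alkene. The product `[CH2:6]=[CH:9][C@@H:5]([CH2:3][CH:1]=[O:7])Cc1ccccc1` is an aldehyde with a terminal vinyl group and a stereocentre at C5. Reading one drawing against the other gives the changes. C3-C5 forms and O7-C6 breaks. C1-O7 rises to a double bond, as does C6-C9, while C3-C1 drops to a single bond, as does C9-C5. The reacting atoms form a ring of six atoms at the transition state, and its shape is a chair.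

From the structures one would expect a pericyclic shift through one transition state with no intermediate. The forecaster reasoned that the benzyl group is not conjugated with the alkene, so its influence on the barrier should be small. It reasoned that the oxygen lone pair would begin to build the carbonyl group as O7-C6 stretches. The forecaster concluded that the breaking of O7-C6 should therefore run ahead of the making of C3-C5. The transition state was expected to lie roughly midway between the two ends of the path. The barrier was expected to stand only slightly above that of an unsubstituted parent.

Following the path requires two conventions. For the energies, barriers are counted from the minimum at the reactant end of the path; unless something else is named they are given in electronic energy, in the gas phase, at B3LYP-D3(BJ)/def2-SVP. For the bonds, bond orders are Wiberg bond orders in the IAO basis and charges are IAO charges.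

The place to look is the top of the profile, where both ends of the six-atom ring are partly bonded. In the calculation, 40% into the stretch of the path in which the bonds change, the electronic energy at B3LYP-D3(BJ)/def2-SVP in the gas phase stands at 27.0 kcal/mol above the minimum at the reactant end of the path; C3-C5 is 2.36 Å long (bond order 0.31), O7-C6 is 1.94 Å long (0.42). This point is the saddle itself, and the climb to it amounts to a 27.0 kcal/mol barrier in electronic energy above the minimum at the reactant end of the path at B3LYP-D3(BJ)/def2-SVP in the gas phase. Single-point energies on the same geometries yield a 32.1 kcal/mol barrier in electronic energy above the minimum at the reactant end of the path at ωB97M-V/def2-TZVP//B3LYP-D3(BJ)/def2-SVP in the gas phase. Regarding the height of the climb, the blind forecast of 27.0 kcal/mol for the barrier in electronic energy above the minimum at the reactant end of the path at B3LYP-D3(BJ)/def2-SVP in the gas phase was exactly right, which counts as a hit. On the location of the saddle, the blind forecast that the transition state would be central holds: judged by how far the bond changes have come, the transition state is central.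

Beyond the saddle, the question is what remains of the link between oxygen and C6 and how close C3 has come to C5. On the product side, 74% into the stretch of the path in which the bonds change, the electronic energy at B3LYP-D3(BJ)/def2-SVP in the gas phase stands at 14.7 kcal/mol above the minimum at the reactant end of the path; C3-C5 is 1.97 Å long (bond order 0.71), O7-C6 is 2.26 Å long (0.11). The remaining questions concern the profile as a whole and the sequence of the two sigma bonds. The blind forecast that the path would run in one stage holds: the path has a single stage. As for the sequence, the forecast that O7-C6 would change before C3-C5 along the path has the numbers leaning in its favour: the bond orders put O7-C6 ahead, though the lead is not wide enough on every measure for a firm call.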